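Before any energy, what do the structures themselves show? The reaction as drawn is `C/C=[C:7](/N)[C:1](=[C:2](N)N)[NH2:5]>>C/C=[C:7](/N)[C:2](N)(N)[C-:1]=[NH2+:5]`. In the reactant, C1 carries the amino nitrogen N5 and is double-bonded to C2, which bears two amino groups of its own. C7 is attached to C1; it carries another amino group and is double-bonded to a carbon that holds a methyl group. In the product, C7 is bonded to C2, and C1 keeps just two neighbours, C2 and N5, drawn as a negatively charged carbon double-bonded to a positively charged nitrogen. So C2-C7 forms and C1-C7 breaks: C7 moves from one carbon to its neighbour. C1-N5 rises to a double bond, and C1-C2 drops to a single bond.

The saddle point and the minima on both sides were optimised at B3LYP-D3(BJ)/def2-SVP, in the gas phase; every other level is a single point on those geometries. At the saddle point, C1, C2 and C7 form a three-membered ring, and C1-N5 lies outside it.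

What has to be known? How high is the barrier to this shift, what does the step cost from end to end, and how much do those numbers depend on the level?

A convention first: barriers are counted from the minimum at the reactant end of the path; unless something else is named they are given in electronic energy, in the gas phase, at B3LYP-D3(BJ)/def2-SVP. For this saddle point the calculation finds a 67.4 kcal/mol barrier in electronic energy above the minimum at the reactant end of the path at B3LYP-D3(BJ)/def2-SVP in the gas phase. What does the same basis set give with the dispersion term left out? That single point comes to a 67.8 kcal/mol barrier in electronic energy above the minimum at the reactant end of the path at B3LYP/def2-SVP//B3LYP-D3(BJ)/def2-SVP in the gas phase. And a level with another functional and another basis set? Here the computed value is a 66.7 kcal/mol barrier in electronic energy above the minimum at the reactant end of the path at M06-2X/def2-TZVP//B3LYP-D3(BJ)/def2-SVP in the gas phase.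

The other end of the path deserves the same questions, in the same order. The step has a reaction energy of 43.4 kcal/mol in electronic energy between the minima at the two ends of the path at B3LYP-D3(BJ)/def2-SVP in the gas phase. Next comes a reaction energy of 44.3 kcal/mol in electronic energy between the minima at the two ends of the path at B3LYP/def2-SVP//B3LYP-D3(BJ)/def2-SVP in the gas phase. The third value is a reaction energy of 43.5 kcal/mol in electronic energy between the minima at the two ends of the path at M06-2X/def2-TZVP//B3LYP-D3(BJ)/def2-SVP in the gas phase.

Separate numbers still leave the differences to be stated. What does the dispersion term do to the barrier? At B3LYP-D3(BJ)/def2-SVP, in electronic energy, the D3(BJ) dispersion term moves the barrier, counted from the minimum at the reactant end of the path, by 0.3 kcal/mol, which counts as about the same. And what separates the remaining level from the one that supplied the geometries? Set against B3LYP-D3(BJ)/def2-SVP, M06-2X/def2-TZVP//B3LYP-D3(BJ)/def2-SVP moves the barrier, counted from the minimum at the reactant end of the path, by 0.8 kcal/mol, which counts as about the same, both in electronic energy in the gas phase.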